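Which of the four ring-forming paths between `C=[N+](C)[N-]C(C)=O` and `C=CC(=O)C(F)(F)F` has the lowest barrier, and what goes with it?

The structures come first. In `CC(=O)[N-:9][N+:8](C)=[CH2:7]`, C7 is a methylene end joined by a double bond to N8, N8 carries a methyl group and the formal positive charge, and N9, next to it, carries the formal negative charge and an acetyl group. In `O=C(C(F)(F)F)[CH:2]=[CH2:1]`, C1 is the methylene end of the double bond and C2 carries the trifluoroacetyl group. Each product as drawn holds a five-membered ring.

Two bonds form, and they can form in two ways. With the substituted carbon at carbon, C7-C2 and N9-C1 form: `CC(=O)[N-:9][N+:8](C)=[CH2:7].O=C(C(F)(F)F)[CH:2]=[CH2:1]>>CC(=O)[N:9]1[N:8](C)[CH2:7][C@H:2](C(=O)C(F)(F)F)[CH2:1]1`. With the substituted carbon at nitrogen, C7-C1 and N9-C2 form: `CC(=O)[N-:9][N+:8](C)=[CH2:7].O=C(C(F)(F)F)[CH:2]=[CH2:1]>>CC(=O)[N:9]1[N:8](C)[CH2:7][CH2:1][C@H:2]1C(=O)C(F)(F)F`. C7-N8 and C1-C2 each drop to a single bond on every path. Each way of joining has an endo and an exo form, named for the side to which the trifluoroacetyl group on the alkene points: endo to the side of N8, the dipole's middle atom, exo away from it. That makes four paths: exo substituted carbon at carbon, endo substituted carbon at nitrogen, exo substituted carbon at nitrogen and endo substituted carbon at carbon. All four are s-cis at the non-reacting carbonyl group on C2.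

Three things stay open. Which new bond has come further at each transition state? How high is each barrier? What goes with the lower barrier?

For the progress of the bonds, by bond order is meant the Wiberg bond order in the IAO basis, by charge the IAO charge, at B3LYP-D3(BJ)/def2-SVP. The optimised structures give lengths of 2.63 Å for C7-C2 and 2.10 Å for N9-C1 at the transition state of the exo substituted carbon at carbon path. Beside these stand lengths of 2.06 Å for C7-C1 and 2.59 Å for N9-C2 at the transition state of the endo substituted carbon at nitrogen path, and C7-C1 is further along than N9-C2 at the transition state of the endo substituted carbon at nitrogen path. Then come lengths of 2.08 Å for C7-C1 and 2.65 Å for N9-C2 at the transition state of the exo substituted carbon at nitrogen path, and C7-C1 is further along than N9-C2 at the transition state of the exo substituted carbon at nitrogen path. Then come lengths of 2.60 Å for C7-C2 and 2.06 Å for N9-C1 at the transition state of the endo substituted carbon at carbon path, and at the transition state of the endo substituted carbon at carbon path, N9-C1 is further along than C7-C2. As for the position on the path, the transition state is early in all four paths.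

Now the barriers. Unless something else is named, barriers are counted from the separated molecules and given in electronic energy, in the gas phase, at ωB97M-V/def2-TZVP//B3LYP-D3(BJ)/def2-SVP. In rising order of the barrier in electronic energy above the separated molecules at ωB97M-V/def2-TZVP//B3LYP-D3(BJ)/def2-SVP in the gas phase: the endo substituted carbon at carbon path, -0.4 kcal/mol; the endo substituted carbon at nitrogen path, 0.9 kcal/mol, and the exo substituted carbon at carbon path, 1.7 kcal/mol, about the same; the exo substituted carbon at nitrogen path, 5.6 kcal/mol. The series has a range of 6.0 kcal/mol between the lowest and the highest value of the barrier in electronic energy above the separated molecules at ωB97M-V/def2-TZVP//B3LYP-D3(BJ)/def2-SVP in the gas phase in the series.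

At ωB97M-V/def2-TZVP, the endo substituted carbon at carbon path is favoured over the endo substituted carbon at nitrogen path, of the paths computed. The barrier in electronic energy above the separated molecules at ωB97M-V/def2-TZVP//B3LYP-D3(BJ)/def2-SVP in the gas phase of the endo substituted carbon at nitrogen path lies 1.3 kcal/mol above that of the endo substituted carbon at carbon path. Only some of the levels tried name the same path for this verdict. One of these two paths has a barrier of -6.5 kcal/mol in electronic energy above the separated molecules at B3LYP-D3(BJ)/def2-SVP in the gas phase on the endo substituted carbon at carbon path. The other has a barrier of -6.8 kcal/mol in electronic energy above the separated molecules at B3LYP-D3(BJ)/def2-SVP in the gas phase on the endo substituted carbon at nitrogen path.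

What charge does N9 carry at the transition states? In rising order of the charge on N9 at the transition state: the exo substituted carbon at nitrogen path, -0.32 e; the endo substituted carbon at nitrogen path, -0.29 e, and the endo substituted carbon at carbon path, -0.28 e, and the exo substituted carbon at carbon path, -0.28 e, about the same. And C7? In rising order of the charge on C7 at the transition state: the endo substituted carbon at nitrogen path, -0.18 e, and the exo substituted carbon at nitrogen path, -0.18 e, about the same; the endo substituted carbon at carbon path, -0.13 e, and the exo substituted carbon at carbon path, -0.13 e, about the same. Does the charge on C7 at the transition state go along with the barrier here?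

Among the four paths, in every pair that differs in both, the lower barrier in electronic energy above the separated molecules at ωB97M-V/def2-TZVP//B3LYP-D3(BJ)/def2-SVP in the gas phase goes with the less negative charge on C7 at the transition state; in two further pairs the barrier differs though that charge does not.

Now the reaction energies. In rising order of the reaction energy in electronic energy between the separate, relaxed molecules of the two sides at ωB97M-V/def2-TZVP//B3LYP-D3(BJ)/def2-SVP in the gas phase: the endo substituted carbon at nitrogen path, -49.2 kcal/mol, and the exo substituted carbon at nitrogen path, -49.2 kcal/mol, about the same; the endo substituted carbon at carbon path, -47.8 kcal/mol, and the exo substituted carbon at carbon path, -47.7 kcal/mol, about the same. Does the reaction energy go along with the barrier here?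

Among the four paths, in every pair that differs in both, the lower barrier in electronic energy above the separated molecules at ωB97M-V/def2-TZVP//B3LYP-D3(BJ)/def2-SVP in the gas phase goes with the higher reaction energy between the separate, relaxed molecules of the two sides; in two further pairs the barrier differs though the reaction energy does not.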